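Let us start with what the forecaster could see, and what not. It had the two drawn molecules, the list of bonds that change, the level and the medium; no number from the calculation lay before it. We put the same drawing on the board: `[O:8]=[CH2:3].N[CH:4]([NH2:9])[CH3:6]>>[OH:8][CH2:3][CH3:6].[H]/[N:9]=[CH:4]\N`. To fix names, partner A is `[CH3:6][CH:4](N)[NH2:9]`, which bears H9, C4, C6 and N9, and partner B is `[CH2:3]=[O:8]`, which bears C3 and O8.

Reading the drawing is free for all of us. The methyl carbon C6 sits on C4, and C4 carries two amino groups, one of them N9 with the hydrogen H9. Across the gap stands the carbonyl group, C3 and O8. C3-C6 forms and O8-H9 forms, while C6-C4 breaks and H9-N9 breaks. The reacting atoms C3, C6, C4, N9, H9 and O8 close a ring of six atoms at the transition state.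

Now the reasoning from the structures alone. The forecaster reasoned that a saturated carbon moving between two centres would have to be partly bonded to both at once. It reasoned that carbon has no lone pair and no low empty orbital to support such a bridge. The stretched bonds to the methyl carbon should therefore be long and poorly bonded. The forecaster thought that the amino groups on C4 would steady positive character there, but that this could not rescue the carbon transfer. The hydrogen transfer was expected to be easy by comparison. From all this a very high barrier was expected. The forecaster pictured the hydrogen about midway between nitrogen and oxygen at the saddle point. With every bond expected to be about midway in its change, the transition state should lie centrally between the two ends.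

We turn to the optimised structures, and we take the carbon bond of partner A to begin with. The reactant minimum has a C6-C4 distance of 1.53 Å at the reactant end of the path, and the saddle point has a C6-C4 distance of 2.35 Å at the transition state. On that distance, the forecast of 2.15 Å for C6-C4 came out 0.20 Å too short. The new carbon contact stands at a C3-C6 distance of 2.30 Å.

Next the hydrogen. In the calculation we find an H9-N9 distance of 1.02 Å at the reactant end of the path, and then an H9-N9 distance of 1.04 Å at the transition state. The forecast of 1.25 Å for H9-N9 came out 0.21 Å too long. Toward the oxygen, the same structure has an O8-H9 distance of 1.74 Å. The vibration that carries the system over the top appears as a single imaginary frequency of 417i cm-1, and of the stretching of the four forming and breaking bonds in the imaginary mode, H9-N9 makes up 1%.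

How far has each bond come? One convention before we answer: charges are IAO charges and bond orders are Wiberg bond orders in the IAO basis, at B3LYP-D3(BJ)/def2-SVP. For the breaking carbon bond, C6-C4 has made 70% of its change in bond order at the transition state, and for the forming one, C3-C6 has made 36% of its change in bond order. On the hydrogen side, H9-N9 has made 13% of its change in bond order, and O8-H9 has made 9% of its change in bond order. Over the whole set, the four forming and breaking bonds have made 32% of their change in bond order on average. As to where the saddle point lies on the way, the blind forecast that the transition state would be central does not hold: the saddle point is early.

What is left is the height of the climb. Here too a convention comes in front: unless something else is named, an energy here is an electronic energy at ωB97M-V/def2-TZVP on geometries from B3LYP-D3(BJ)/def2-SVP in the gas phase, and a barrier is counted from the complex of the two partners. Between the two ends of the path we get a reaction energy of -10.6 kcal/mol in electronic energy between the minima at the two ends of the path at ωB97M-V/def2-TZVP//B3LYP-D3(BJ)/def2-SVP in the gas phase. Two other functionals on the same geometries serve as a check. One yields a barrier in electronic energy above the complex of the two partners at B3LYP-D3(BJ)/def2-SVP in the gas phase that comes to 54.9 kcal/mol. Another yields a barrier in electronic energy above the complex of the two partners at M06-2X/def2-TZVP//B3LYP-D3(BJ)/def2-SVP in the gas phase that comes to 60.0 kcal/mol. Our reference method comes out with a barrier in electronic energy above the complex of the two partners at ωB97M-V/def2-TZVP//B3LYP-D3(BJ)/def2-SVP in the gas phase that comes to 61.2 kcal/mol. For the height, then, the blind forecast of 49.0 kcal/mol for the barrier in electronic energy above the complex of the two partners at ωB97M-V/def2-TZVP//B3LYP-D3(BJ)/def2-SVP in the gas phase came out 12.2 kcal/mol too low.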